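Let us put the step on the board: `CC[CH2:6][C@@:2]([O-:4])([OH:9])[C:5](C(C)C)=[O:8]>>CC[CH2:6][C@:5](C(C)C)([C:2](=[O:4])[OH:9])[O-:8]`. C2 carries four groups: the charged oxygen O4, the hydroxyl oxygen O9, the propyl chain through its methylene end C6, and C5. C5 is a carbonyl carbon, double-bonded to O8, and it bears an isopropyl group. On the right of the arrow, the propyl chain stands on C5, O8 carries the charge, and C2 is the carbon of a carboxylic acid. So C6-C5 forms and C2-C6 breaks, while C5-O8 drops to a single bond and O4-C2 rises to a double bond. As drawn, from left to right, this step is a 1,2-shift of a carbon group in the hydroxide adduct of an aliphatic 1,2-diketone, the migration step of the benzilic acid rearrangement.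

Now we have one saddle point between these two structures, and we ask two things of it. How high is it? And what number do we write down when we change the kind of energy we mean by "the barrier"? We need a convention on the board before any value: unless something else is named, an energy here is an electronic energy at ωB97M-V/def2-TZVP on geometries from B3LYP-D3(BJ)/ma-def2-SVP (with p functions on hydrogen) in a conductor-like polarizable continuum model of water and a barrier is counted from the reactant at its lowest located minimum; the geometries were optimised in that medium too. For the bare electronic energy, the saddle point stands at a barrier that comes to 23.7 kcal/mol in electronic energy above the reactant at its lowest located minimum at ωB97M-V/def2-TZVP//B3LYP-D3(BJ)/ma-def2-SVP (with p functions on hydrogen) in a conductor-like polarizable continuum model of water.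

Let us walk through the kinds of energy one at a time, keeping the same saddle point. Counting zero-point energy, we write a barrier that comes to 22.7 kcal/mol in electronic energy with zero-point energy above the reactant at its lowest located minimum at ωB97M-V/def2-TZVP//B3LYP-D3(BJ)/ma-def2-SVP (with p functions on hydrogen) in a conductor-like polarizable continuum model of water. Moving on to enthalpy, the calculation has a barrier that comes to 22.4 kcal/mol in enthalpy above the reactant at its lowest located minimum at ωB97M-V/def2-TZVP//B3LYP-D3(BJ)/ma-def2-SVP (with p functions on hydrogen) in a conductor-like polarizable continuum model of water.

The free energy of activation is the Gibbs energy of the saddle point minus the Gibbs energy of the reactant, at a stated temperature and standard state. With every mode treated as harmonic, we have a barrier that comes to 23.3 kcal/mol in free energy (harmonic, 1 atm) above the reactant at its lowest located minimum at ωB97M-V/def2-TZVP//B3LYP-D3(BJ)/ma-def2-SVP (with p functions on hydrogen) in a conductor-like polarizable continuum model of water. Changing the standard state, we write a barrier that comes to 23.3 kcal/mol in free energy (harmonic, 1 M) above the reactant at its lowest located minimum at ωB97M-V/def2-TZVP//B3LYP-D3(BJ)/ma-def2-SVP (with p functions on hydrogen) in a conductor-like polarizable continuum model of water. Grimme's treatment of the low modes brings us to a barrier that comes to 23.0 kcal/mol in free energy (low modes after Grimme, 1 atm) above the reactant at its lowest located minimum at ωB97M-V/def2-TZVP//B3LYP-D3(BJ)/ma-def2-SVP (with p functions on hydrogen) in a conductor-like polarizable continuum model of water. Its companion at the other standard state is a barrier that comes to 23.0 kcal/mol in free energy (low modes after Grimme, 1 M) above the reactant at its lowest located minimum at ωB97M-V/def2-TZVP//B3LYP-D3(BJ)/ma-def2-SVP (with p functions on hydrogen) in a conductor-like polarizable continuum model of water.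

Where does the step lead once the saddle point is crossed? The path ends at `CCC[C@@]([O-])(C(=O)O)C(C)C`. The step has a reaction energy of -4.2 kcal/mol in electronic energy between the minima at the two ends of the path at B3LYP-D3(BJ)/ma-def2-SVP (with p functions on hydrogen) in a conductor-like polarizable continuum model of water. It also has a reaction energy of -5.2 kcal/mol in electronic energy between the minima at the two ends of the path at ωB97M-V/def2-TZVP//B3LYP-D3(BJ)/ma-def2-SVP (with p functions on hydrogen) in a conductor-like polarizable continuum model of water.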